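A forecaster working blind could see the structures, the bonds that change, the level and the medium, and it could see no number of the calculation. The drawing it had was this: `COC(OC)c1ccc([C:10]2=[CH:4][C:9](=[O:8])[C:6](=[O:2])[O:7]2)cc1>>COC(OC)c1ccc([C:10]([CH:4]=[C:9]=[O:8])=[O:7])cc1.[C-:6]#[O+:2]`. The ring has five atoms: O7, C6, C9, C4 and C10. C6 carries O2 and C9 carries O8, so two carbonyl groups stand side by side in the ring. C10 carries the aryl ring with the dimethyl acetal group at its para position. Two bonds break, O7-C6 and C6-C9, and C6 leaves the ring with O2. In the drawn product O7-C10 rises to a double bond, C9-C4 rises to a double bond, C6-O2 rises to a triple bond, and C4-C10 drops to a single bond.

As drawn, from left to right, this step is a loss of carbon monoxide from a furan-2,3-dione to an alpha-oxoketene.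

The forecaster reasoned that an electron-poor ring with two adjacent carbonyl groups would open with some readiness. It expected the departing carbon monoxide to be an exceptionally stable fragment. It also expected conjugation through C4 with the aryl ketone at C10 to help the opening, and that the aryl group would help to spread charge. The forecaster concluded that the step would be thermally feasible but not facile. For the geometry, the forecaster thought of C6-C9 as the weaker bond between two carbonyl carbons and expected it to be the longer of the two at the saddle point. It reasoned that O7-C6 would keep partial double-bond character and stay the shorter, though clearly stretched. The forecaster expected both bonds to be substantially but not fully broken and the ketene geometry to be only partly developed. It concluded that the transition state would be central.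

Now to the calculation, beginning with its terms for energy. Energies are given in electronic energy at M06-2X/def2-TZVP//B3LYP-D3(BJ)/def2-SVP in the gas phase, unless something else is named, and a barrier is counted from the reactant at its lowest located minimum. Between the two sides of the drawing stands a 15.5 kcal/mol reaction energy in electronic energy between the separate, relaxed molecules of the two sides at M06-2X/def2-TZVP//B3LYP-D3(BJ)/def2-SVP in the gas phase. The next question is how high the climb is. In the calculation, on the geometries optimised at B3LYP-D3(BJ)/def2-SVP, the saddle point's and those of the minima on both sides, the barrier in electronic energy above the reactant at its lowest located minimum in the gas phase comes to 28.7 kcal/mol at B3LYP-D3(BJ)/def2-SVP, 31.3 kcal/mol at M06-2X/6-31G(d), 28.4 kcal/mol at ωB97M-V/def2-TZVP, 29.7 kcal/mol at ωB97X-D/6-311+G(d,p) and 29.7 kcal/mol at M06-2X/def2-TZVP. The blind forecast of 30.0 kcal/mol for the barrier in electronic energy above the reactant at its lowest located minimum at M06-2X/def2-TZVP//B3LYP-D3(BJ)/def2-SVP in the gas phase came out 0.3 kcal/mol too high, which counts as a hit.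

A continuum medium can be added to this picture at the geometry's own functional. For the polar medium, going from the gas phase to the SMD (solvation model based on density) continuum model of acetonitrile at B3LYP-D3(BJ)/def2-SVP, in electronic energy, raises the barrier, counted from the reactant at its lowest located minimum, by 4.5 kcal/mol. For the nonpolar one, going from the gas phase to the SMD (solvation model based on density) continuum model of toluene at B3LYP-D3(BJ)/def2-SVP, in electronic energy, raises the barrier, counted from the reactant at its lowest located minimum, by 3.0 kcal/mol.

The saddle point between the two sides has a single imaginary frequency of 256i cm-1, and the path runs in one stage. Its geometry answers the questions about the ring. On the oxygen side of C6, the optimised structures place O7-C6 at 1.39 Å at the reactant end of the path and O7-C6 at 2.07 Å at the transition state. The forecast of 1.75 Å for O7-C6 came out 0.32 Å too short. On the carbon side of C6, the calculation has C6-C9 at 1.56 Å at the reactant end of the path and then C6-C9 at 2.09 Å at the transition state. For this bond, the forecast of 2.05 Å for C6-C9 came out 0.04 Å too short, which counts as a hit.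

Lengths leave open how the electrons are shared out, and bond orders and charges speak to that. The bond orders are of Wiberg's kind, in the IAO basis and the charges are IAO charges, at B3LYP-D3(BJ)/def2-SVP. Of the two bonds on their way out, the bond order of C6-C9 at the transition state, 0.35, is larger than that of O7-C6, 0.25. The ring bonds that stay show a bond order of 1.55 for O7-C10 at the transition state, a bond order of 1.45 for C9-C4 and a bond order of 1.20 for C4-C10. The two carbonyl units show a bond order of 2.39 for C6-O2 and a bond order of 1.95 for C9-O8. The atom that leaves goes from a charge of 0.47 e on C6 at the reactant end of the path to a charge of 0.27 e on C6 at the transition state. Its oxygen neighbour in the ring goes from a charge of -0.32 e on O7 at the reactant end of the path to a charge of -0.42 e on O7 at the transition state. Its carbon neighbour goes from a charge of 0.29 e on C9 at the reactant end of the path to a charge of 0.43 e on C9 at the transition state.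

The motion along the reaction coordinate divides between the two bonds: O7-C6 makes up 35% of the stretching of the two breaking bonds in the imaginary mode, and C6-C9 makes up 65% of the stretching of the two breaking bonds in the imaginary mode.

What remains is the position of the saddle point along the path. O7-C6 stands at 76% of its change in bond order at the transition state, and C6-C9 stands at 60% of its change in bond order. On average the two breaking bonds stand at 68% of their change in bond order, with a synchronicity of 0.88 at the transition state. The blind forecast that the transition state would be central does not hold: this is a late transition state.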